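We begin with the alkene: one end of the double bond carries the methoxymethyl group, the other end carries one hydrogen, and the double bond lies in a ring of five carbons. Its partner is a chain of three atoms, nitrogen, nitrogen, oxygen, with the formal positive charge on the middle nitrogen and the formal negative charge on the end nitrogen. Here is the whole step on the board: `[N-:4]=[N+:9]=[O:2].COC[C:1]1=[CH:8]CCC1>>COC[C@:1]12CCC[C@H:8]1[O:2][N:9]=[N:4]2`. C1 is the carbon with the methoxymethyl group and C8 the carbon with the hydrogen. N4 is the end nitrogen, and O2 is the oxygen. The bonds O2-C8 and N4-C1 form, and C8-C1 and O2-N9 each drop to a single bond. A new ring closes through O2, N9, N4, C1 and C8.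

The step drawn here, read from left to right, is a 1,3-dipolar cycloaddition of nitrous oxide to an alkene.

How high is the saddle point on the way there? What happens to that number when we change the kind of energy? And how far does it shift when we change the level on the same geometries?

The setting, unless another is named: electronic energy, ωB97M-V/def2-TZVP//B3LYP-D3(BJ)/def2-SVP, the gas phase, with a barrier measured from the separated molecules. On that footing the calculation gives a barrier of 26.3 kcal/mol at ωB97M-V/def2-TZVP//B3LYP-D3(BJ)/def2-SVP in the gas phase, in electronic energy, above the separated molecules. With the zero-point energy brought in, we have a barrier of 27.3 kcal/mol at ωB97M-V/def2-TZVP//B3LYP-D3(BJ)/def2-SVP in the gas phase, in electronic energy with zero-point energy, above the separated molecules. Enthalpy comes next, with a barrier of 26.4 kcal/mol at ωB97M-V/def2-TZVP//B3LYP-D3(BJ)/def2-SVP in the gas phase, in enthalpy, above the separated molecules.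

The free energy of activation is the difference in Gibbs energy between the saddle point and the reactants in their standard state, and it holds both the enthalpy and the entropy of activation. Our board now carries a barrier of 38.8 kcal/mol at ωB97M-V/def2-TZVP//B3LYP-D3(BJ)/def2-SVP in the gas phase, in free energy (harmonic, 1 atm), above the separated molecules. Set beside the electronic energy, the barrier, counted from the separated molecules, rises by 12.5 kcal/mol when free energy (harmonic, 1 atm) takes the place of electronic energy at B3LYP-D3(BJ)/def2-SVP in the gas phase. Now the low modes get the treatment after Grimme, and we write down a barrier of 38.8 kcal/mol at ωB97M-V/def2-TZVP//B3LYP-D3(BJ)/def2-SVP in the gas phase, in free energy (low modes after Grimme, 1 atm), above the separated molecules. The standard state is our last switch. Here we have a barrier of 36.9 kcal/mol at ωB97M-V/def2-TZVP//B3LYP-D3(BJ)/def2-SVP in the gas phase, in free energy (harmonic, 1 M), above the separated molecules, and with the low modes after Grimme a barrier of 36.9 kcal/mol at ωB97M-V/def2-TZVP//B3LYP-D3(BJ)/def2-SVP in the gas phase, in free energy (low modes after Grimme, 1 M), above the separated molecules.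

Now we hold the geometries still and change the level. On the geometries optimised at B3LYP-D3(BJ)/def2-SVP, the saddle point's and those of the minima on both sides, the barrier in electronic energy above the separated molecules in the gas phase comes to 20.6 kcal/mol at B3LYP-D3(BJ)/def2-SVP, 21.3 kcal/mol at PBE0-D3(BJ)/def2-SVP, 25.6 kcal/mol at ωB97X-D/6-311+G(d,p), 29.4 kcal/mol at ωB97X-D/def2-TZVP and 26.3 kcal/mol at ωB97M-V/def2-TZVP. We compare each with the level that the geometries came from. In electronic energy in the gas phase, the change from B3LYP-D3(BJ)/def2-SVP to PBE0-D3(BJ)/def2-SVP//B3LYP-D3(BJ)/def2-SVP moves the barrier, counted from the separated molecules, by 0.7 kcal/mol: the two values count as about the same. Then we change functional and basis set at once. In electronic energy in the gas phase, the change from B3LYP-D3(BJ)/def2-SVP to ωB97X-D/6-311+G(d,p)//B3LYP-D3(BJ)/def2-SVP raises the barrier, counted from the separated molecules, by 5.0 kcal/mol. Staying with that functional, we turn to the other basis set. In electronic energy in the gas phase, the change from B3LYP-D3(BJ)/def2-SVP to ωB97X-D/def2-TZVP//B3LYP-D3(BJ)/def2-SVP raises the barrier, counted from the separated molecules, by 8.8 kcal/mol.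

And where does the step lead? The path has a -6.8 kcal/mol reaction energy at B3LYP-D3(BJ)/def2-SVP in the gas phase, in electronic energy, between the minima at the two ends of the path. The same path shows a -12.2 kcal/mol reaction energy at ωB97M-V/def2-TZVP//B3LYP-D3(BJ)/def2-SVP in the gas phase, in electronic energy, between the minima at the two ends of the path.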